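The step under discussion is drawn as `C[CH:9]=[N+:8]=[N-:4].C[C:6](CO)=[CH2:3]>>C[C@@H:9]1[N:8]=[N:4][CH2:3][C@:6]1(C)CO`. On the diazo side, C9 carries a methyl group and one hydrogen, N8 stands next to it, and N4 is the terminal nitrogen. On the alkene side, C6 carries a methyl group and a hydroxymethyl group, and C3 is a methylene end. As drawn, from left to right, this step is a 1,3-dipolar cycloaddition of a diazo compound to an alkene. Two bonds form, C9-C6 and N4-C3, and the product contains a ring of five atoms, with C6 now bearing four carbon substituents. C9-N8 drops to a single bond, and so does C6-C3. At the saddle point the reacting atoms form a ring of five atoms.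

The saddle point and the minima on both sides were optimised at B3LYP-D3(BJ)/def2-SVP, and each of the other levels discussed here is a single point on those structures. Two questions are open. How high is the barrier of this step, and how much energy separates its two sides? How far do these two numbers differ from one level to another?

What follows is electronic energy at B3LYP-D3(BJ)/def2-SVP in the gas phase, with each barrier counted from the separated molecules, wherever nothing else is named. For the saddle point, the calculation arrives at a barrier of 13.2 kcal/mol at B3LYP-D3(BJ)/def2-SVP in the gas phase, in electronic energy, above the separated molecules. For the two sides of the step, it yields a -33.1 kcal/mol reaction energy at B3LYP-D3(BJ)/def2-SVP in the gas phase, in electronic energy, between the separate, relaxed molecules of the two sides.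

What happens when the basis set alone is changed? The single point at B3LYP-D3(BJ)/def2-TZVP comes next. It places the saddle point at a barrier of 15.4 kcal/mol at B3LYP-D3(BJ)/def2-TZVP//B3LYP-D3(BJ)/def2-SVP in the gas phase, in electronic energy, above the separated molecules. Beside that stands a -28.2 kcal/mol reaction energy at B3LYP-D3(BJ)/def2-TZVP//B3LYP-D3(BJ)/def2-SVP in the gas phase, in electronic energy, between the separate, relaxed molecules of the two sides. Going from B3LYP-D3(BJ)/def2-SVP to B3LYP-D3(BJ)/def2-TZVP//B3LYP-D3(BJ)/def2-SVP, in electronic energy in the gas phase, raises the barrier, counted from the separated molecules, by 2.2 kcal/mol.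

Another basis set follows, at B3LYP-D3(BJ)/6-31G(d). Here the computed saddle point lies at a barrier of 11.4 kcal/mol at B3LYP-D3(BJ)/6-31G(d)//B3LYP-D3(BJ)/def2-SVP in the gas phase, in electronic energy, above the separated molecules, and the two sides are separated by a -36.5 kcal/mol reaction energy at B3LYP-D3(BJ)/6-31G(d)//B3LYP-D3(BJ)/def2-SVP in the gas phase, in electronic energy, between the separate, relaxed molecules of the two sides. Going from B3LYP-D3(BJ)/def2-SVP to B3LYP-D3(BJ)/6-31G(d)//B3LYP-D3(BJ)/def2-SVP, in electronic energy in the gas phase, lowers the barrier, counted from the separated molecules, by 1.8 kcal/mol.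

The same basis set returns at B3LYP/6-31G(d), the one level in this series that carries no dispersion term. The saddle point now stands at a barrier of 19.5 kcal/mol at B3LYP/6-31G(d)//B3LYP-D3(BJ)/def2-SVP in the gas phase, in electronic energy, above the separated molecules. For the two sides, this single point supplies a -28.1 kcal/mol reaction energy at B3LYP/6-31G(d)//B3LYP-D3(BJ)/def2-SVP in the gas phase, in electronic energy, between the separate, relaxed molecules of the two sides. Going from B3LYP-D3(BJ)/def2-SVP to B3LYP/6-31G(d)//B3LYP-D3(BJ)/def2-SVP, in electronic energy in the gas phase, raises the barrier, counted from the separated molecules, by 6.3 kcal/mol.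

What does a second functional give on the basis set of the geometry? At PBE0-D3(BJ)/def2-SVP, the calculation places the saddle point at a barrier of 12.9 kcal/mol at PBE0-D3(BJ)/def2-SVP//B3LYP-D3(BJ)/def2-SVP in the gas phase, in electronic energy, above the separated molecules. The two sides come out with a -41.2 kcal/mol reaction energy at PBE0-D3(BJ)/def2-SVP//B3LYP-D3(BJ)/def2-SVP in the gas phase, in electronic energy, between the separate, relaxed molecules of the two sides. Going from B3LYP-D3(BJ)/def2-SVP to PBE0-D3(BJ)/def2-SVP//B3LYP-D3(BJ)/def2-SVP, in electronic energy in the gas phase, moves the barrier, counted from the separated molecules, by 0.3 kcal/mol: the two values count as about the same.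

One level remains, PBE0-D3(BJ)/def2-TZVP. Its single point has a barrier of 14.3 kcal/mol at PBE0-D3(BJ)/def2-TZVP//B3LYP-D3(BJ)/def2-SVP in the gas phase, in electronic energy, above the separated molecules. For the two sides, it yields a -38.0 kcal/mol reaction energy at PBE0-D3(BJ)/def2-TZVP//B3LYP-D3(BJ)/def2-SVP in the gas phase, in electronic energy, between the separate, relaxed molecules of the two sides. Going from B3LYP-D3(BJ)/def2-SVP to PBE0-D3(BJ)/def2-TZVP//B3LYP-D3(BJ)/def2-SVP, in electronic energy in the gas phase, raises the barrier, counted from the separated molecules, by 1.1 kcal/mol.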